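`C[CH2:5][CH2:7][C:1](=O)CN`

The forecaster thought first of ring size: it reasoned that H5 would have to reach the carbonyl carbon through a closed ring of four atoms, where a hydrogen of the terminal methyl group, bound for the carbonyl oxygen, would have had a ring of six. The structures themselves set the frame. The reactant is `CCCC(=O)CN`, written with labels on the reacting atoms as `C[CH2:5][CH2:7][C:1](=O)CN`. The products are `NC[CH:1]=O` and `[CH2:7]=[CH:5]C`. Between the two sides C1-H5 forms, C5-H5 breaks and C7-C1 breaks, and C7-C5, drawn single in the reactant, rises to a double bond in the alkene. The reacting atoms C1, H5, C5 and C7 make up the ring of four.

The forecaster argued that a hydrogen bridging two carbons held at a sharp angle would be costly. It reasoned that C1 would have to take up a hydrogen while giving up an alkyl group, and that no delocalisation around the ring would compensate. The forecaster judged that the aminomethyl group on C1 would offer no help, and that the methyl group on C5 would support the developing double bond only weakly. A very high barrier was therefore expected. For the geometry, the forecaster pictured a carbon-carbon bond that would be strongly stretched at the saddle point, and it expected the hydrogen to sit roughly between its two carbons. The forecaster concluded that a much-stretched C7-C1 beside a partly transferred hydrogen should place the transition state as central.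

The geometry can be set against that picture. At the saddle point the calculation gives C1-H5 at 1.22 Å and C5-H5 at 1.71 Å and C7-C1 at 1.68 Å at the transition state. For the two bonds to hydrogen, C1-H5 at the transition state, 1.22 Å, is shorter than C5-H5, 1.71 Å.

Distances alone leave open how much bonding each contact carries. In this discussion by bond order is meant the Wiberg bond order in the IAO basis, by charge the IAO charge, at B3LYP-D3(BJ)/def2-SVP on the data set's geometries. The calculation gives a C1-H5 bond order of 0.64 at the transition state and a C5-H5 bond order of 0.21. For the carbon-carbon bond that breaks it gives a C7-C1 bond order of 0.72, and for the bond that becomes the alkene's double bond a C7-C5 bond order of 1.16. Expressed as shares of each bond's own change: C1-H5 has made 72% of its change in bond order, and C5-H5 has made 78% of its change in bond order. For the third bond, C7-C1 has made 26% of its change in bond order. Two comparisons are supported by the calculation: at the transition state, C1-H5 is further along than C7-C1, and at the transition state, C5-H5 is further along than C7-C1. Averaged, the three forming and breaking bonds have made 59% of their change in bond order on average at the transition state, and the calculation assigns a synchronicity of 0.73 at the transition state. The charges within the ring are given as C1 with a charge of 0.24 e at the transition state and C7 with a charge of -0.31 e.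

The energies need their convention stated: what follows is electronic energy at B3LYP-D3/TZVP in the gas phase wherever nothing else is named, with each barrier counted from the reactant as the data set optimised it on its own. The energies are the RGD1 data set's own, at B3LYP-D3/TZVP; the set assigned the saddle point to this reaction with a trained classifier and reports no path followed from it at a DFT level; bond orders and charges are ours, at B3LYP-D3(BJ)/def2-SVP on the data set's geometries. For the fragmentation the calculation gives a barrier of 75.7 kcal/mol in electronic energy at B3LYP-D3/TZVP in the gas phase (above the reactant as the data set optimised it on its own). Between the ketone and the two fragments it gives a reaction energy of 28.0 kcal/mol in electronic energy at B3LYP-D3/TZVP in the gas phase (between the molecules of the two sides, each as the data set optimised it on its own). For the back reaction of aldehyde and alkene it gives a reverse barrier of 47.8 kcal/mol in electronic energy at B3LYP-D3/TZVP in the gas phase (above the separate products, each as the data set optimised it on its own).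

The verdicts can now be taken item by item. On the height of the barrier: the blind forecast of 78.0 kcal/mol for the barrier in electronic energy at B3LYP-D3/TZVP in the gas phase (above the reactant as the data set optimised it on its own) came out 2.3 kcal/mol too high. On the new bond to hydrogen: the blind forecast of 1.42 Å for C1-H5 at the transition state came out 0.20 Å too long. On the carbon-carbon bond that breaks: the forecast of 2.12 Å for C7-C1 came out 0.44 Å too long. On the position of the saddle point between the two sides: the blind forecast that the transition state would be central holds: the transition state is central.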